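`N#Cc1ccc([C@@H:2]2[CH2:7][C:9](=O)[O:3]2)cc1>>N#Cc1ccc([CH:2]=[CH2:7])cc1.O=[C:9]=[O:3]`

`O=[C:9]1[CH2:7][C@H:2](c2ccncc2)[O:3]1>>O=[C:9]=[O:3].c1cc([CH:2]=[CH2:7])ccn1`

The two reactions drawn here belong to one class: read from left to right, each is a loss of carbon dioxide from a beta-lactone ([2+2] cycloreversion to an alkene).

What stays the same in both reactions is the four-membered lactone ring that gets taken apart, with one oxygen, one carbonyl carbon, one methylene carbon and one carbon carrying an aromatic ring. In the labels of the drawing, C2 carries the aromatic ring and a hydrogen, C7 is the methylene, C9 is the carbonyl carbon, and O3 is the ring oxygen, bonded to C2 and C9. Two ring bonds break, C7-C9 and C2-O3, and no new connection between atoms forms. The C7-C2 bond rises to a double bond, and so does the O3-C9 bond. The carbonyl oxygen stays on C9. The one thing changed is the aromatic ring on C2. In the 4-cyanophenyl member it is a benzene ring with a cyano group at the position opposite C2. In the 4-pyridyl member it is a pyridine ring with its nitrogen at that opposite position. This ring sits directly on C2, an atom that loses a bond, and the cyano group or the ring nitrogen lies across the ring from it. Each reaction gives carbon dioxide, made up of C9, O3 and the carbonyl oxygen, and an alkene in which C2 and C7 form a vinyl group on the untouched aromatic ring.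

No structure is optimised anew for the other kind of energy: geometries and harmonic frequencies are those of B3LYP-D3(BJ)/def2-SVP; all barriers here come from one level, B3LYP-D3(BJ)/def2-SVP, in the gas phase; the two barriers have the same kind of zero: the reactant at its lowest located minimum; which barrier is the lower is said only for gaps over 1.0 kcal/mol; the zero-point-corrected energy is the electronic energy plus the zero-point energy of the harmonic vibrations. The barriers in electronic energy are 34.0 kcal/mol for the 4-cyanophenyl member and 35.2 kcal/mol for the 4-pyridyl member; the gap is 1.2 kcal/mol, and the lower barrier is the 4-cyanophenyl member's. In the zero-point-corrected energy one finds a barrier of 31.5 kcal/mol for the 4-cyanophenyl member and of 32.6 kcal/mol for the 4-pyridyl member; the 4-cyanophenyl member's is the lower by 1.1 kcal/mol. Between electronic energy and the zero-point-corrected energy the two barriers move by -2.5 kcal/mol (the 4-cyanophenyl member) and -2.6 kcal/mol (the 4-pyridyl member); taken as the 4-pyridyl member's barrier less the 4-cyanophenyl member's, the gap is +1.2 kcal/mol in electronic energy and +1.1 kcal/mol in the zero-point-corrected energy, a move of 0.1 kcal/mol. Across 196 counted pairs of 106 reactions in this class, the sizes of the moves have these medians: 2.5 kcal/mol for a barrier, 0.2 kcal/mol for a gap; for eight of ten gaps the move is 0.3 kcal/mol or less; of the 151 pairs whose gap is called in electronic energy, the order in the zero-point-corrected energy is the same in 145, the reverse in none and too close to call in 6; this pair is one of those counted. With a further pair of the class in view, the gap in electronic energy carries over to the zero-point-corrected energy as it is, within 0.3 kcal/mol in eight cases of ten; a barrier by itself moves by 2.5 kcal/mol in the median, at least twice as far as a gap (0.2 kcal/mol); how true the harmonic treatment is lies outside these numbers. This pair's own move of the gap, 0.1 kcal/mol, lies within the 0.3 kcal/mol that covers eight cases of ten; the order of the two holds, with the 4-cyanophenyl member the lower in electronic energy as in the zero-point-corrected energy.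

How often such an estimate holds was counted on some computed cases of the class; for further cases it may hold less often.

Outside that comparison, on the same geometries, the more reliable ωB97M-V/def2-TZVP gives electronic barriers of 41.2 kcal/mol for the 4-cyanophenyl member and 42.0 kcal/mol for the 4-pyridyl member.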